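Student: If these two small molecules can add to each other in three ways, what sets the three transition states apart, and how high is each barrier?

Tutor: Look at the drawings before any number. One reactant, `O[CH:5]=[CH2:7]`, has a hydroxyl group on C5, and C7 is a plain methylene carbon. The other reactant, `C=[CH:1][NH:3]C`, has a nitrogen N3 that bears a methyl group and a hydrogen, and N3 is bonded to C1, which belongs to a vinyl group. In all three channels N3-C1 breaks and C5-C7 drops to a single bond. The four reacting atoms form a ring of four at each saddle point. The fork between the first channel and the other two lies in who bonds to whom. In channel 1, written `O[CH:5]=[CH2:7].C=[CH:1][NH:3]C>>C=[CH:1][CH:5](O)[CH2:7][NH:3]C`, C1-C5 forms and N3-C7 forms, giving `C=[CH:1][CH:5](O)[CH2:7][NH:3]C`. In channel 3 the new bonds are C1-C7 and N3-C5, giving `C=CC[C@H](O)NC`, where hydroxyl and amino groups sit on one carbon. Channel 2 makes the same two links and gives `C=CCC(O)NC`. This is the same product, drawn without the arbitrary stereo mark: each of these two channels gives both mirror images, and the difference between the channels lies in their saddle points.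

From the structures alone, the forecaster reasoned that C7 should be the electron-rich end of the enol and that C5 could carry positive character next to oxygen. It reasoned that N3 should be the electron-rich end of the breaking bond and that C1 should be the electron-poor one. The forecaster argued that channels 2 and 3 would pair these ends well, and that channel 1 would pair them badly and should have the largest barrier. The forecaster expected channels 2 and 3 to be almost equal, with channel 2 guessed slightly below.

Now the saddle points, one picture each. A word on terms: by bond order is meant the Wiberg bond order in the IAO basis, at B3LYP-D3(BJ)/def2-SVP on the data set's geometries. The calculation gives for the ring 1.78 Å for C1-C5 and 1.94 Å for N3-C7 and 1.52 Å for N3-C1 at the transition state of channel 1. On the breaking bond there: at the transition state of channel 1, N3-C1 is less advanced than C1-C5, and at the transition state of channel 1, N3-C1 is less advanced than N3-C7. Turning to channel 3, the calculation gives 2.08 Å for C1-C7 and 1.59 Å for N3-C5 and 1.54 Å for N3-C1 at the transition state of channel 3. On its two new bonds: N3-C5 is further along than C1-C7 at the transition state of channel 3. For channel 2 the calculation gives 1.69 Å for C7-C1 and 1.95 Å for C5-N3 and 1.54 Å for N3-C1 at the transition state of channel 2. On its two new bonds: at the transition state of channel 2, C5-N3 is less advanced than C7-C1. Across the series, the transition state is central in all three channels.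

For the energies a convention is needed: energies are given in electronic energy at B3LYP-D3/TZVP in the gas phase, unless something else is named, and a barrier is counted from the separate reactants, each as the data set optimised it on its own. The energies are the RGD1 data set's own, at B3LYP-D3/TZVP; the set assigned each saddle point to its reaction with a trained classifier and reports no path followed from any of them at a DFT level; bond orders and charges are ours, at B3LYP-D3(BJ)/def2-SVP on the data set's geometries. On the three barriers: the blind forecast that the barriers would rise in the order channel 2, channel 3 and channel 1 does not hold: in rising order of the barrier in electronic energy at B3LYP-D3/TZVP in the gas phase (above the separate reactants, each as the data set optimised it on its own): channel 3, 59.4 kcal/mol; channel 1, 61.9 kcal/mol; channel 2, 63.0 kcal/mol. For the products the calculation gives, in rising order of the reaction energy in electronic energy at B3LYP-D3/TZVP in the gas phase (between the molecules of the two sides, each as the data set optimised it on its own): channel 2, -18.8 kcal/mol, and channel 3, -18.8 kcal/mol, about the same; channel 1, -14.5 kcal/mol. Between two of the barriers, the calculation finds that the barrier in electronic energy at B3LYP-D3/TZVP in the gas phase (above the separate reactants, each as the data set optimised it on its own) of channel 3 lies 2.5 kcal/mol below that of channel 1. No winner is named among these channels: the data set holds further channels from this reactant that are not told here.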